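Notes to self on this step: `CN(C)C(=O)[C@:3]1([S@@:8](C)=[O:9])CCC[CH2:5]1>>CN(C)C(=O)[C:3]1=[CH:5]CCC1.C[S:8][OH:9]`. The left side holds a five-membered ring made only of carbons. C3 is a ring carbon with two groups on it: the dimethylamide group, joined through its carbonyl carbon, and S8, which also carries a methyl group and O9. C3 has no hydrogen of its own. C5 is the ring neighbour of C3 and holds H5 and one further hydrogen.

Now across to the right side, which has two molecules. The ring stays and keeps its dimethylamide group on C3. S8 leaves the ring with its methyl group and O9, and H5 ends up on O9. Bond by bond, as drawn: H5-O9 forms, H5-C5 breaks, C3-S8 breaks, S8-O9 drops to a single bond, and C5-C3 rises to a double bond.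

As drawn, from left to right, this step is a sulfoxide syn elimination.

The saddle point is s-cis: the non-reacting carbonyl group on C3 has its oxygen on the same side of its bond to C3 as the forming double bond C5-C3. That saddle point and the minima on both sides were optimised at B3LYP-D3(BJ)/def2-SVP, and the three other levels here are single points on those geometries.

So what is open? How high is the barrier at the level that found the geometries? How far does the number differ at each of the other levels? And what do the same levels say about the energy between the two sides?

Unless something else is named, barriers are counted from the reactant at its lowest located minimum and given in electronic energy, in the gas phase, at B3LYP-D3(BJ)/def2-SVP.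

Shifts come first, one level name at a time, starting with the name that shares its functional with the reference. Here, with B3LYP-D3(BJ)/def2-SVP as the reference, B3LYP/6-31G(d)//B3LYP-D3(BJ)/def2-SVP gives a barrier, counted from the reactant at its lowest located minimum, that is 2.2 kcal/mol higher, in electronic energy in the gas phase (this shift includes the effect of dropping the dispersion correction). Next on my list, with B3LYP-D3(BJ)/def2-SVP as the reference, M06-2X/def2-TZVP//B3LYP-D3(BJ)/def2-SVP gives a barrier, counted from the reactant at its lowest located minimum, that is 11.4 kcal/mol higher, in electronic energy in the gas phase. For the remaining name, with B3LYP-D3(BJ)/def2-SVP as the reference, ωB97X-D/6-311+G(d,p)//B3LYP-D3(BJ)/def2-SVP gives a barrier, counted from the reactant at its lowest located minimum, that is 7.7 kcal/mol higher, in electronic energy in the gas phase.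

Now the barriers themselves, in the same order of levels. The reference comes out as a 20.7 kcal/mol barrier above the reactant at its lowest located minimum, in electronic energy at B3LYP-D3(BJ)/def2-SVP in the gas phase. The first single point gives a 22.9 kcal/mol barrier above the reactant at its lowest located minimum, in electronic energy at B3LYP/6-31G(d)//B3LYP-D3(BJ)/def2-SVP in the gas phase. Then comes a 32.1 kcal/mol barrier above the reactant at its lowest located minimum, in electronic energy at M06-2X/def2-TZVP//B3LYP-D3(BJ)/def2-SVP in the gas phase. The remaining single point gives a 28.4 kcal/mol barrier above the reactant at its lowest located minimum, in electronic energy at ωB97X-D/6-311+G(d,p)//B3LYP-D3(BJ)/def2-SVP in the gas phase.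

Last question, the two sides of the reaction, again in that order. The reference calculation has a reaction energy that comes to 13.1 kcal/mol between the separate, relaxed molecules of the two sides, in electronic energy at B3LYP-D3(BJ)/def2-SVP in the gas phase. The first single point has a reaction energy that comes to 3.8 kcal/mol between the separate, relaxed molecules of the two sides, in electronic energy at B3LYP/6-31G(d)//B3LYP-D3(BJ)/def2-SVP in the gas phase. Then comes a reaction energy that comes to 15.2 kcal/mol between the separate, relaxed molecules of the two sides, in electronic energy at M06-2X/def2-TZVP//B3LYP-D3(BJ)/def2-SVP in the gas phase. My notes close on a reaction energy that comes to 10.1 kcal/mol between the separate, relaxed molecules of the two sides, in electronic energy at ωB97X-D/6-311+G(d,p)//B3LYP-D3(BJ)/def2-SVP in the gas phase.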